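`CC(C)(C)[C:8]1=[CH:5][S:7][C@H:2]1C`

C8 carries a tert-butyl group and C2 carries a methyl group and one hydrogen in the step as drawn, `CC(C)(C)[C:8]1=[CH:5][S:7][C@H:2]1C>>CC(C)(C)/[C:8](=[CH:2]\C)[CH:5]=[S:7]`. The step drawn here, read from left to right, is a four-electron ring opening of a 2H-thiete. The reactant is a four-membered ring of C2, S7, C5 and C8, with C8 double-bonded to C5, a ring carbon bearing one hydrogen. C2 is the one stereocentre of the ring, bonded to both S7 and C8. S7-C2 breaks and the ring opens. C8-C2 rises to a double bond, S7-C5 rises to a double bond, and C5-C8 drops to a single bond. The product is an open-chain thioaldehyde: S7 now ends the chain, bonded to C5 alone, and C2 is an alkene carbon, its stereocentre gone. Barriers from the reactant at its lowest located minimum, in electronic energy, in the gas phase, on geometries optimised at B3LYP-D3(BJ)/def2-SVP. The barrier of this step: 23.8 kcal/mol at B3LYP-D3(BJ)/def2-SVP; 29.8 kcal/mol at ωB97M-V/def2-TZVP; the move, +6.0 kcal/mol. The median move among 106 steps of its class computed alike is +6.3 kcal/mol; between +5.5 kcal/mol and +7.8 kcal/mol fall eight of ten moves: this step lies inside that span. Add the class's median to a barrier at B3LYP-D3(BJ)/def2-SVP: in eight of ten or more of these steps the sum lay within 1.5 kcal/mol of the barrier at ωB97M-V/def2-TZVP; on a next step of the class allow for as much. Taken as it is, this step's barrier at B3LYP-D3(BJ)/def2-SVP misses the one at ωB97M-V/def2-TZVP by 6.0 kcal/mol; the class's median added gives a sum of 30.1 kcal/mol, 0.3 kcal/mol away: within the allowance. This step belongs to the 106 steps counted.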